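The ring of atoms in which the bonds change has five members at the saddle point of `CS(=O)(=O)[N:9]=[N+:1]=[N-:3].O=[N+]([O-])[CH:8]=[CH2:5]>>CS(=O)(=O)[N:9]1[N:1]=[N:3][C@H:8]([N+](=O)[O-])[CH2:5]1`: N9, N1, N3, C8 and C5. The step drawn here, read from left to right, is a 1,3-dipolar cycloaddition of an azide to an alkene.

Read from the structures, the azide enters through its two end atoms: N9, which carries the methylsulfonyl group, and N3, which bears the formal negative charge. The alkene enters through C5, its methylene end, and C8, the carbon that bears the nitro group. Two bonds form, N9-C5 and N3-C8. C5-C8 drops to a single bond, and N9-N1 drops to a single bond as well. The drawn product is a ring of five atoms in which N9 carries the methylsulfonyl group and C8 the nitro group.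

The saddle point and the minima on both sides were optimised at B3LYP-D3(BJ)/def2-SVP; each other level named below is a single point on those geometries. What is open here is a matter of numbers. How high does the saddle point stand at the geometry's own level? What do the other levels give for it, and for the energy of the whole step? How far does each barrier lie from the figure at the geometry's own level?

Unless something else is named, barriers are counted from the separated molecules and given in electronic energy, in the gas phase, at B3LYP-D3(BJ)/def2-SVP. For the saddle point itself, the calculation finds a barrier that comes to 9.6 kcal/mol above the separated molecules, in electronic energy at B3LYP-D3(BJ)/def2-SVP in the gas phase.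

The series of single points opens with a barrier that comes to 17.0 kcal/mol above the separated molecules, in electronic energy at B3LYP/6-31G(d)//B3LYP-D3(BJ)/def2-SVP in the gas phase. Next in the series stands a barrier that comes to 13.6 kcal/mol above the separated molecules, in electronic energy at PBE0-D3(BJ)/def2-TZVP//B3LYP-D3(BJ)/def2-SVP in the gas phase. A further single point yields a barrier that comes to 13.9 kcal/mol above the separated molecules, in electronic energy at M06-2X/6-311+G(d,p)//B3LYP-D3(BJ)/def2-SVP in the gas phase. The last two levels share one functional and differ in basis set. The first of them returns a barrier that comes to 14.2 kcal/mol above the separated molecules, in electronic energy at ωB97X-D/def2-SVP//B3LYP-D3(BJ)/def2-SVP in the gas phase. The second returns a barrier that comes to 15.0 kcal/mol above the separated molecules, in electronic energy at ωB97X-D/6-311+G(d,p)//B3LYP-D3(BJ)/def2-SVP in the gas phase.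

Now the energy of the whole step, with product set against reactants. The optimised minima themselves have a reaction energy that comes to -24.8 kcal/mol between the separate, relaxed molecules of the two sides, in electronic energy at B3LYP-D3(BJ)/def2-SVP in the gas phase. The single points then run in their former sequence, beginning with a reaction energy that comes to -18.2 kcal/mol between the separate, relaxed molecules of the two sides, in electronic energy at B3LYP/6-31G(d)//B3LYP-D3(BJ)/def2-SVP in the gas phase. The next entry is a reaction energy that comes to -26.7 kcal/mol between the separate, relaxed molecules of the two sides, in electronic energy at PBE0-D3(BJ)/def2-TZVP//B3LYP-D3(BJ)/def2-SVP in the gas phase. After it stands a reaction energy that comes to -28.1 kcal/mol between the separate, relaxed molecules of the two sides, in electronic energy at M06-2X/6-311+G(d,p)//B3LYP-D3(BJ)/def2-SVP in the gas phase. The pair that shares one functional brings first a reaction energy that comes to -30.7 kcal/mol between the separate, relaxed molecules of the two sides, in electronic energy at ωB97X-D/def2-SVP//B3LYP-D3(BJ)/def2-SVP in the gas phase. Its second member brings a reaction energy that comes to -27.7 kcal/mol between the separate, relaxed molecules of the two sides, in electronic energy at ωB97X-D/6-311+G(d,p)//B3LYP-D3(BJ)/def2-SVP in the gas phase.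

There remains the distance of each barrier from the figure at the geometry's own level, taken in the sequence used for the barriers. To begin with, in electronic energy in the gas phase, the change from B3LYP-D3(BJ)/def2-SVP to B3LYP/6-31G(d)//B3LYP-D3(BJ)/def2-SVP raises the barrier, counted from the separated molecules, by 7.4 kcal/mol. For the next entry, in electronic energy in the gas phase, the change from B3LYP-D3(BJ)/def2-SVP to PBE0-D3(BJ)/def2-TZVP//B3LYP-D3(BJ)/def2-SVP raises the barrier, counted from the separated molecules, by 4.0 kcal/mol. In the third place, in electronic energy in the gas phase, the change from B3LYP-D3(BJ)/def2-SVP to M06-2X/6-311+G(d,p)//B3LYP-D3(BJ)/def2-SVP raises the barrier, counted from the separated molecules, by 4.3 kcal/mol. Within the pair that shares one functional, in electronic energy in the gas phase, the change from B3LYP-D3(BJ)/def2-SVP to ωB97X-D/def2-SVP//B3LYP-D3(BJ)/def2-SVP raises the barrier, counted from the separated molecules, by 4.6 kcal/mol. For its second member, in electronic energy in the gas phase, the change from B3LYP-D3(BJ)/def2-SVP to ωB97X-D/6-311+G(d,p)//B3LYP-D3(BJ)/def2-SVP raises the barrier, counted from the separated molecules, by 5.4 kcal/mol.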